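Let us put the step on the board: `C[C:9]#[N+:2][CH-:5][C:1](C(F)(F)F)=[C:6](C)[CH3:3]>>C/[CH:9]=[N:2]/[CH:5]=[C:1](/C(F)(F)F)[C:6](C)=[CH2:3]`. We begin with the atoms around the hydrogen that moves. H3 sits on C3, a methyl carbon attached to C6, and C6 carries another methyl group as well. C6 is double-bonded to C1, and C1 carries the trifluoromethyl group. C1 is joined to C5, which bears one hydrogen and the formal negative charge. C5 is joined to N2, which bears the formal positive charge. N2 is triple-bonded to C9, and C9 carries a methyl group of its own.

As drawn, from left to right, this step is a [1,6] shift of hydrogen from a methyl group, cis to the dipole on the far carbon of the vinyl group, to the nitrile carbon of a C-vinyl nitrile ylide, giving a 2-azatriene.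

What has to change? One bond forms, H3-C9, and one breaks, H3-C3. In the drawing, C3-C6 rises to a double bond, C1-C5 rises to a double bond, C6-C1 drops to a single bond, and N2-C9 drops to a double bond. That leaves us with some open questions. How long are the two bonds to H3 at the saddle point? Has the bond to C9 come as far as the bond to C3 has gone? What happens along the carbon chain meanwhile? How high is the climb, and where does the step end?

We start with the ends of the path: the reactant has an H3-C3 distance of 1.11 Å at the reactant end of the path, and the product has an H3-C9 distance of 1.11 Å at the product end of the path. Between them, H3-C9 at the transition state, 1.45 Å, is longer than H3-C3, 1.29 Å.

To judge progress we need a yardstick, and bond orders are Wiberg bond orders in the IAO basis and charges are IAO charges. On that measure, H3-C9 has covered 40% of the way to its product bond order at the transition state, and H3-C3 has covered 41% of the way to its product bond order. H3-C3 and H3-C9 are about equally far along at the transition state.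

Now the chain. At the saddle point we find C3-C6 with a bond order of 1.25 at the transition state and C1-C5 with a bond order of 1.28. The same chain holds C6-C1 with a bond order of 1.46 and N2-C5 with a bond order of 1.42.

Does the travelling hydrogen change its charge on the way across? The calculation has H3 with a charge of 0.14 e at the reactant end of the path and H3 with a charge of 0.13 e at the transition state.

Where on the path does all this place the saddle point? This is a central transition state, and along the path the bonds change in one stage.

That brings us to the energies. Here the level is B3LYP-D3(BJ)/def2-SVP in the gas phase, energies are told in electronic energy and a barrier is measured from the minimum at the reactant end of the path, save where something else is named. The climb comes out as a barrier that comes to 9.0 kcal/mol above the minimum at the reactant end of the path, in electronic energy at B3LYP-D3(BJ)/def2-SVP in the gas phase. The step closes with a reaction energy of -21.7 kcal/mol between the minima at the two ends of the path, in electronic energy at B3LYP-D3(BJ)/def2-SVP in the gas phase.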